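Notes to self on the hydrogen shift in `Cn1cccc1O`, starting at the reactant end of the path, where every bond is still as drawn. With labels the reactant is `O[c:6]1n([CH3:7])[cH:2][cH:4][cH:5]1`. It is a five-membered ring holding one nitrogen. The nitrogen carries a methyl group, whose carbon is C7, and H7 is one of the hydrogens on C7. On one side of the nitrogen sits C2, which bears a hydrogen of its own. On the other side sits C6, which bears the hydroxyl group. C4 and C5 complete the ring between C2 and C6.

The product is `O[C:6]1=[N+]([CH2-:7])[CH2:2][CH:4]=[CH:5]1`. Reading the two drawings against each other: C7-H7 breaks and C2-H7 forms. H7 therefore moves from the methyl carbon to the ring carbon next to nitrogen. C7 ends up with a formal negative charge and the nitrogen with a formal positive one, and C2 now has two hydrogens. In the ring, C2-C4 drops to a single bond, C4-C5 rises to a double bond, C5-C6 drops to a single bond, and the bond between C6 and the nitrogen rises to a double bond. The reacting atoms H7, C7, the nitrogen and C2 make a ring of four atoms at the transition state.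

Questions to carry along the path. How high is the barrier? Where on the path does the transition state lie? Do the two bonds to H7 change together or one after the other? Where does H7 stand between C7 and C2 at each point I stop at?

Two conventions come next, each written down once. For the energies, barriers are counted from the minimum at the reactant end of the path; unless something else is named they are given in electronic energy, in the gas phase, at B3LYP-D3(BJ)/def2-SVP. For the bonds, the bond orders are of Wiberg's kind, in the IAO basis.

The thing to look at in the molecule is H7 and its two carbon partners, so both distances get read side by side at each stop. At my opening stop, the calculation gives the following: 20% into the stretch of the path in which the bonds change, the electronic energy at B3LYP-D3(BJ)/def2-SVP in the gas phase stands at 66.1 kcal/mol above the minimum at the reactant end of the path; C2-H7 is 1.64 Å long (bond order 0.15), C7-H7 is 1.34 Å long (0.79).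

Next thing to find is the top of the path. For its place, the calculation gives that the transition state lies at 53% of the stretch of the path in which the bonds change. For its height, the calculation gives a barrier of 90.0 kcal/mol in electronic energy above the minimum at the reactant end of the path at B3LYP-D3(BJ)/def2-SVP in the gas phase. On the same geometry the calculation also gives a barrier of 93.8 kcal/mol in electronic energy above the minimum at the reactant end of the path at ωB97M-V/def2-TZVP//B3LYP-D3(BJ)/def2-SVP in the gas phase.

Beyond the top, the same two distances are worth another reading, along with the energy that goes with them. Which carbon holds H7 now? According to the calculation, 77% into the stretch of the path in which the bonds change, the electronic energy at B3LYP-D3(BJ)/def2-SVP in the gas phase stands at 84.0 kcal/mol above the minimum at the reactant end of the path; C2-H7 is 1.15 Å long (bond order 0.80), C7-H7 is 1.99 Å long (0.12).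

That leaves the question of sequence for the two bonds to H7, and the calculation settles it over the whole stretch: along the path C7-H7 and C2-H7 change together.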